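Bonds to make and break, read off `C[C:7](=[S:5])[O:6][c:9]1ccc(-c2c(F)c(F)c(F)c(F)c2F)cc1>>C[C:7]([S:5][c:9]1ccc(-c2c(F)c(F)c(F)c(F)c2F)cc1)=[O:6]`: C9-S5 forms and C9-O6 breaks. The step drawn here, read from left to right, is a 1,3 shift of an aryl group from oxygen to sulfur in O-aryl thiono compounds.

Notes on the drawing, so I can rebuild this later. On the left, C7 carries a methyl group, a double bond to S5 and a single bond to O6, and O6 links C7 to the ring carbon C9. Across that ring from C9 sits a second ring with five fluorines. On the right, C9 hangs on S5, S5 is singly bonded to C7, and O6 is the double-bonded partner of C7. So the two atoms on C7 swap roles: C7-S5 drops to a single bond and O6-C7 rises to a double bond. C7 keeps both of its neighbours, and the methyl group and the fluorinated ring are drawn alike on both sides.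

The saddle point and the minima on both sides were optimised at B3LYP-D3(BJ)/def2-SVP in the gas phase. Every other level here is a single point on those geometries. Open questions: how high does this saddle point stand over the reactant, where does the product land, and how far does each number differ from one level to the next?

The setting, unless another is named: electronic energy, B3LYP-D3(BJ)/def2-SVP, the gas phase, with a barrier measured from the reactant at its lowest located minimum.

Barriers, then. I take the geometry's own level, next the level sharing its basis set, and then the level with the other basis set. For the geometry's own level, the calculation gives a barrier of 40.8 kcal/mol above the reactant at its lowest located minimum, in electronic energy at B3LYP-D3(BJ)/def2-SVP in the gas phase. The single point on the same basis set yields a barrier of 41.2 kcal/mol above the reactant at its lowest located minimum, in electronic energy at B3LYP/def2-SVP//B3LYP-D3(BJ)/def2-SVP in the gas phase. The single point on the other basis set yields a barrier of 40.7 kcal/mol above the reactant at its lowest located minimum, in electronic energy at B3LYP/6-31G(d)//B3LYP-D3(BJ)/def2-SVP in the gas phase.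

Now the product end of the path, in the same order. The step starts with a reaction energy of -11.0 kcal/mol between the reactant and the product, each at its lowest located minimum, in electronic energy at B3LYP-D3(BJ)/def2-SVP in the gas phase. Next in my notes comes a reaction energy of -10.6 kcal/mol between the reactant and the product, each at its lowest located minimum, in electronic energy at B3LYP/def2-SVP//B3LYP-D3(BJ)/def2-SVP in the gas phase. The third entry is a reaction energy of -10.0 kcal/mol between the reactant and the product, each at its lowest located minimum, in electronic energy at B3LYP/6-31G(d)//B3LYP-D3(BJ)/def2-SVP in the gas phase.

How far is each barrier from the one at the geometry's own level? Same order again.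

From B3LYP-D3(BJ)/def2-SVP to B3LYP/def2-SVP//B3LYP-D3(BJ)/def2-SVP the barrier, counted from the reactant at its lowest located minimum, moves by 0.4 kcal/mol: the two values count as about the same; both barriers are in electronic energy in the gas phase.

From B3LYP-D3(BJ)/def2-SVP to B3LYP/6-31G(d)//B3LYP-D3(BJ)/def2-SVP the barrier, counted from the reactant at its lowest located minimum, moves by 0.1 kcal/mol: the two values count as about the same; both barriers are in electronic energy in the gas phase.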